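`CC(C)C/[C:8](=[CH:2]/[O:7][C:9](C)=O)[C:4](C)=[O:5]>>CC(C)C/[C:8]([CH:2]=[O:7])=[C:4](\C)[O:5][C:9](C)=O`

`C[C:9](=O)[O:7]/[CH:2]=[C:8](/C1OCCO1)[C:4](C)=[O:5]>>C[C:9](=O)[O:5]/[C:4](C)=[C:8](/C1OCCO1)[CH:2]=[O:7]`

Each of the two reactions drawn here, read from left to right, is a 1,5-shift of an acyl group between the two oxygens of an enol ester of a 1,3-dicarbonyl compound.

The single change between the two structures is the group on C8: an isobutyl group in the isobutyl member, a 1,3-dioxolan-2-yl group in the 1,3-dioxolan-2-yl member. The 1,3-dioxolan-2-yl group is a saturated ring of five atoms, bonded through the ring carbon between its two oxygens. Both reactants are enol acetates: C2 carries O7 and is double-bonded to C8, O7 carries the acetyl carbon C9, and C8 also bears C4, the carbonyl carbon of a methyl ketone with oxygen O5. In both reactions the O5-C9 bond forms and the O7-C9 bond breaks, and the acetyl group passes from O7 to O5. As drawn, C2-O7 rises to a double bond, C4-C8 rises to a double bond, C8-C2 drops to a single bond and O5-C4 drops to a single bond. The changed group stands on C8, an atom with no bond that forms or breaks, next to C2 and C4, which carry O7 and O5. Each product is an aldehyde at C2 and an enol acetate at C4, with the methyl group still on C4.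

No structure is optimised anew for the other kind of energy: geometries and harmonic frequencies are those of B3LYP-D3(BJ)/def2-SVP; gaps of 1.0 kcal/mol or less are left uncalled; all barriers here come from one level, B3LYP-D3(BJ)/def2-SVP, in the gas phase; both members' barriers are counted from the reactant at its lowest located minimum; to get the zero-point-corrected energy, the harmonic vibrations' zero-point energy is added to the electronic energy.

In electronic energy the calculation gives 16.6 kcal/mol for the isobutyl member and 13.0 kcal/mol for the 1,3-dioxolan-2-yl member: the 1,3-dioxolan-2-yl member has the lower barrier, by 3.6 kcal/mol.

The isobutyl member comes to a barrier of 15.8 kcal/mol in the zero-point-corrected energy, the 1,3-dioxolan-2-yl member to one of 12.4 kcal/mol; the 1,3-dioxolan-2-yl member's is the lower by 3.4 kcal/mol.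

With the change of the kind of energy the isobutyl member's barrier moves by -0.8 kcal/mol and the 1,3-dioxolan-2-yl member's by -0.6 kcal/mol: the gap (the 1,3-dioxolan-2-yl member's barrier less the isobutyl member's) goes from -3.6 kcal/mol to -3.4 kcal/mol and so moves by 0.2 kcal/mol.

Over 311 counted pairs, made of 235 reactions of this class, the sizes of the moves have these medians: 0.6 kcal/mol for a barrier, 0.2 kcal/mol for a gap; for eight of ten gaps the move is 0.3 kcal/mol or less; the order that is called in electronic energy, in 175 pairs, stands in the zero-point-corrected energy in 168, is turned round in none and is too close to call in 7; this pair is one of those counted.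

With a further pair of the class in view, the estimate of the gap in the zero-point-corrected energy is the gap in electronic energy, to within 0.3 kcal/mol in eight cases of ten; a barrier by itself moves by 0.6 kcal/mol in the median, at least twice as far as a gap (0.2 kcal/mol); none of these numbers says how accurate the harmonic treatment is.

For this pair the gap's move is 0.2 kcal/mol: within the 0.3 kcal/mol that covers eight cases of ten; and the order stands: the lower barrier is the 1,3-dioxolan-2-yl member's in electronic energy and in the zero-point-corrected energy.

How often such an estimate holds was counted on some computed cases of the class; for further cases it may hold less often.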